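I start with what the two paths share. There is one starting molecule, `C[CH:2](C)[C:10](C)([CH3:5])[N+:3](C)(C)[O-:8]`. I read it atom by atom. Nitrogen N3 carries a positive charge and two methyl groups. Oxygen O8 sits on N3 and carries a negative charge. N3 is also bonded to C10. C10 carries two methyl groups and an isopropyl group. Three carbons next to C10 carry hydrogens: two methyl carbons and one methine carbon.

Both paths break C10-N3. Both paths join O8 to a hydrogen. Both end in the same second product, `CN(C)O`. That much is fixed by the structures.

The fork lies in the hydrogen that O8 takes. I write out one path. On the methyl hydrogen path, O8 takes H5 from the methyl carbon C5: `CC(C)[C@@:10](C)([CH3:5])[N+:3](C)(C)[O-:8]>>CC(C)[C:10](C)=[CH2:5].C[N:3](C)[OH:8]`. H5-O8 forms. H5-C5 breaks. C10-N3 breaks. C5-C10 rises to a double bond. The alkene is `C=C(C)C(C)C`, with a methylene end.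

Now the other path. On the methine hydrogen path, O8 takes H2 from the methine carbon C2: `C[CH:2](C)[C:10](C)(C)[N+:3](C)(C)[O-:8]>>C[C:2](C)=[C:10](C)C.C[N:3](C)[OH:8]`. H2-O8 forms. H2-C2 breaks. C10-N3 breaks. C2-C10 rises to a double bond. The alkene is `CC(C)=C(C)C`, with four methyl groups on its double bond.

I need a gauge for the bonds, and by bond order is meant the Wiberg bond order in the IAO basis, at B3LYP-D3(BJ)/def2-SVP. Three things are open. How far have the changing bonds come at each transition state? How high is each barrier? Which path comes out favoured, and by how much?

I take the path through H5 now. The optimised structure has 1.35 Å for H5-O8 and 1.26 Å for H5-C5 and 2.26 Å for C10-N3 at the transition state of the methyl hydrogen path. I take the path through H2 next. Its saddle point has 1.35 Å for H2-O8 and 1.26 Å for H2-C2 and 2.23 Å for C10-N3 at the transition state of the methine hydrogen path.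

I have the geometries. Now I need the height of each barrier. Unless something else is named, an energy here is an electronic energy at ωB97M-V/def2-TZVP on geometries from B3LYP-D3(BJ)/def2-SVP in the gas phase, and a barrier is counted from the reactant at its lowest located minimum. With that settled, I put the two paths next to each other. From the methyl hydrogen path to the methine hydrogen path the barrier in electronic energy above the reactant at its lowest located minimum at ωB97M-V/def2-TZVP//B3LYP-D3(BJ)/def2-SVP in the gas phase goes up by 1.1 kcal/mol, from 23.4 kcal/mol to 24.5 kcal/mol. Which path does that put in front? At ωB97M-V/def2-TZVP, the methyl hydrogen path is favoured over the methine hydrogen path, of the paths computed. I note that the levels tried split: some of them name the other path.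

Now I ask what sets the two transition states apart. Where do they sit between reactant and products? The transition state is central in both paths. How do the two paths look side by side? The two paths are about the same in the C10-N3 distance, the mean share of their change in bond order that the three forming and breaking bonds have made and the synchronicity, all at the transition state.

That leaves each path's own bonds. I take the path through H5 and ask how H5-C5 stands against H5-O8. At the transition state of the methyl hydrogen path, H5-C5 and H5-O8 are about equally far along. And C10-N3? At the transition state of the methyl hydrogen path, C10-N3 is further along than H5-O8, and C10-N3 is further along than H5-C5 at the transition state of the methyl hydrogen path. On the path through H2, I put the matching question to H2-C2 and H2-O8. At the transition state of the methine hydrogen path, H2-C2 and H2-O8 are about equally far along.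

Two checks remain. How do the two sides of each reaction compare overall? The reaction energy in electronic energy between the separate, relaxed molecules of the two sides at ωB97M-V/def2-TZVP//B3LYP-D3(BJ)/def2-SVP in the gas phase on the methyl hydrogen path, 0.0 kcal/mol, and that on the methine hydrogen path, -0.5 kcal/mol, are about the same. And what of the barriers at the level used for the geometries? The barrier in electronic energy above the reactant at its lowest located minimum at B3LYP-D3(BJ)/def2-SVP in the gas phase on the methyl hydrogen path, 14.2 kcal/mol, and that on the methine hydrogen path, 13.9 kcal/mol, are about the same.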